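`CN(C)[C:4]([O:3][CH2:6][C:1](c1ccco1)=[CH2:9])=[S:5]`

A dimethylamino group sits on C4, which also carries S5 and O3. A furan ring sits on C1, and C1 also carries the two carbons C6 and C9: C6 is the methylene bonded to O3, and C9 is a methylene end. Here is the reaction as drawn: `CN(C)[C:4]([O:3][CH2:6][C:1](c1ccco1)=[CH2:9])=[S:5]>>CN(C)[C:4](=[O:3])[S:5][CH2:9][C:1](c1ccco1)=[CH2:6]`. S5-C9 forms and O3-C6 breaks. C4-O3 rises to a double bond and S5-C4 drops to a single bond. C6-C1 rises to a double bond and C1-C9 drops to a single bond. The step drawn here, read from left to right, is a concerted [3,3] rearrangement of an O-allylic thiono compound to the S-allylic thiolo compound. At the transition state S5, C4, O3, C6, C1 and C9 form a ring of six atoms, in a chair.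

The forecaster reasoned that trading a thiocarbonyl group and a carbon-oxygen single bond for a carbonyl group and a carbon-sulfur single bond would release a lot of energy. A step that strongly downhill should have an early transition state, with the forming sulfur-carbon bond still long. The forecaster expected a single concerted transition state with no intermediate. The forecaster thought that the thiocarbonyl group with its amino donor would weaken O3-C6. It expected O3-C6 to change before S5-C9. The forecaster judged that moderate heating would be needed, and it guessed a barrier to suit.

For the numbers that follow, unless something else is named, an energy here is an electronic energy at B3LYP-D3(BJ)/def2-SVP in the gas phase, and a barrier is counted from the minimum at the reactant end of the path. By bond order is meant the Wiberg bond order in the IAO basis, by charge the IAO charge.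

Watch S5 and C9 on one side of the ring, and O3 and C6 on the other. In the calculation, at 24% of the stretch of the path in which the bonds change the electronic energy at B3LYP-D3(BJ)/def2-SVP in the gas phase is 23.9 kcal/mol above the minimum at the reactant end of the path, with S5-C9 at 2.59 Å (bond order 0.18), O3-C6 at 1.63 Å (0.73).

Where does the transition state lie? The transition state comes at 40% of the stretch of the path in which the bonds change. The blind forecast that the transition state would be early does not hold: judged by how far the bond changes have come at the transition state, 43% on average (under 40% early, over 60% late), the transition state is central; the per cent of the stretch says where it lies on the way, which is another measure.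

How high is that point? The climb comes out as a barrier of 32.5 kcal/mol in electronic energy above the minimum at the reactant end of the path at ωB97M-V/def2-TZVP//B3LYP-D3(BJ)/def2-SVP in the gas phase. Beside it stands a barrier of 27.7 kcal/mol in electronic energy above the minimum at the reactant end of the path at B3LYP-D3(BJ)/def2-SVP in the gas phase. The blind forecast of 26.0 kcal/mol for the barrier in electronic energy above the minimum at the reactant end of the path at B3LYP-D3(BJ)/def2-SVP in the gas phase was 1.7 kcal/mol too low, which counts as a hit.

Now O3-C6 and S5-C9. O3-C6 reaches half of its change at 41% of the stretch of the path in which the bonds change, and S5-C9 reaches half of its change at 49% of that stretch. The blind forecast that O3-C6 would change before S5-C9 along the path has the numbers leaning its way: they put O3-C6 ahead, though not by enough on every measure for a firm call. The forecast that the path would run in one stage holds: the path runs in one stage.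

Then come S5-C9 and O3-C6 once more. On the computed path, at 96% of the stretch of the path in which the bonds change the electronic energy at B3LYP-D3(BJ)/def2-SVP in the gas phase is 6.5 kcal/mol above the minimum at the reactant end of the path, with S5-C9 at 1.99 Å (bond order 0.89), O3-C6 at 2.40 Å (0.04).

The point at 96% of that stretch is not the path's end: its energy stands 19.1 kcal/mol above the minimum at the product end of the path. The calculation gives the step a reaction energy of -12.6 kcal/mol in electronic energy between the minima at the two ends of the path at B3LYP-D3(BJ)/def2-SVP in the gas phase.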